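Look at the step as drawn, `FC(F)(F)[C:6]#[CH:8].C[BH:4]C>>C[B:4](C)/[CH:8]=[CH:6]/C(F)(F)F`, and begin with what sits at the reacting atoms. What does the alkyne `[CH:8]#[C:6]C(F)(F)F` carry? At C6 it carries a trifluoromethyl group, and at C8 a plain hydrogen, so the two ends of the triple bond differ: one bears a substituent and the other is a terminal carbon. Where are the three fluorines? They sit on the carbon attached to C6, one atom away from the reacting centre. And the partner, `C[BH:4]C`? Its boron, B4, bears two methyl groups and H4, and those three bonds are all the bonds that B4 has. You see no formal charge on either molecule, and you see none on the product `CB(C)/C=C/C(F)(F)F`.

The step drawn here, read from left to right, is a hydroboration of an alkyne by a free monomeric borane, boron and hydrogen adding to one side over four centres.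

Now go through it atom by atom, and keep the labels in front of you: the alkyne is `FC(F)(F)[C:6]#[CH:8]` and the borane is `C[BH:4]C`. Where does boron end up? In the product `C[B:4](C)/[CH:8]=[CH:6]/C(F)(F)F`, B4 stands on C8, the terminal carbon, and it still bears both methyl groups. Where does H4 end up? It stands on C6, the carbon with the trifluoromethyl group. Two bonds form, then: C8-B4 and C6-H4. One bond breaks: B4-H4. What happens between the two alkyne carbons? The C8-C6 bond is drawn triple in the alkyne and double in the product. Now count the neighbours on the right-hand side. C8 bears its own hydrogen, B4 and C6. C6 bears the former H4, the trifluoromethyl group and C8. B4 bears its two methyl groups and C8. The product is therefore an alkene with a boron substituent on one carbon and the trifluoromethyl group on the other, and each of those two carbons also bears one hydrogen. The bonds inside the two methyl groups and inside the trifluoromethyl group are drawn alike on both sides.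

Energies are electronic, at B3LYP-D3(BJ)/def2-SVP in the gas phase, counted from the complex of the two partners; how far a bond has come means the share made of its change in Wiberg bond order between the path's two ends. The step has a barrier of 6.4 kcal/mol and a reaction energy of -57.4 kcal/mol. At the saddle point C8-B4 measures 1.93 Å (bond order 0.40), C6-H4 measures 1.99 Å (bond order 0.06) and B4-H4 measures 1.23 Å (bond order 0.82). On the mean the three forming and breaking bonds have come 20% of their way at the saddle point; the 92 steps of its class computed alike show a median of 28%, eight of ten between 21% and 34%: this step lies at the lower edge of that span, within a point of its end. Of these steps the half with a reaction energy of -48.9 kcal/mol or under has its saddle points at a median of 26%, the other half at 29%: 3 points apart, the more downhill half the less far along, but step by step the tie is weak (a correlation of +0.27 between reaction energy and progress; under +0.50): in this class the two halves do not part clearly; this step is of the more downhill half. Its class beside two others computed alike, in the order of their median reaction energies; each gives that median and the median of how far the bonds have come at the saddle points: this step's class, 92 steps: -48.9 kcal/mol, 28%; an uncatalysed four-centre hydrosilylation of carbon dioxide, 44 steps: -12.1 kcal/mol, 49%; a retro-hetero-Diels-Alder loss of carbon dioxide from a 3,6-dihydro-2-pyranone to a diene, 494 steps: -0.4 kcal/mol, 53%. Within 7 points of the median of this step's class: there lie eight of ten or more of its steps, and so much a next step of the class has to allow for.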